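A sceptic starts with what was on the table. The forecaster could see the reaction as drawn, `CO[C:4]1=[CH:6][CH:3]=[CH:1]C1.CCC[CH:7]=[O:9]>>CCC[C@H:7]1[C@@H:1]2C[C@@:4](OC)([CH:6]=[CH:3]2)[O:9]1`, together with the bonds that change. What it could not see was any number of the calculation.

As drawn, from left to right, this step is a hetero-Diels-Alder reaction of a diene with a heterodienophile. Partner A is `CO[C:4]1=[CH:6][CH:3]=[CH:1]C1`, which bears C1, C3, C4 and C6, and partner B is `CCC[CH:7]=[O:9]`, which bears C7 and O9. The ring of partner A has five atoms, and the methoxy group stands on C4. C1 and C4 are the two ends of the diene, while C7 and O9 are the two atoms of the carbonyl group. Two bonds form, C1-C7 and C4-O9, while C1-C3, C4-C6 and C7-O9 drop to single bonds and C3-C6 rises to a double bond.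

What might be inferred from that alone? The forecaster reasoned that the methoxy group would push electron density toward C1. It reasoned that C1 would be the nucleophilic end of the diene and that C7 would be the electrophilic end of the aldehyde. It also reasoned that O9 would close onto C4 much later, since C4 should tolerate positive charge best. The forecaster expected C1-C7 to be short at the transition state, and it expected C4-O9 to be still long. The forecaster judged that the cost of distorting the aldehyde would govern the barrier. It reasoned that the methoxy group would offset part of that cost and that bringing two molecules together would add an entropic penalty. The forecaster concluded that the transition state would be early because the forming bonds should still be long and the diene only partly pyramidalized.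

What has to be established first is that a genuine saddle point exists. The optimised structure has a single imaginary frequency of 449i cm-1. Lengths need a yardstick, and the product supplies one, with a C1-C7 distance of 1.57 Å at the product end of the path and a C4-O9 distance of 1.46 Å.

How long is each forming bond at the saddle point? The structure shows a C1-C7 distance of 1.93 Å at the transition state. The forecast of 2.02 Å for C1-C7 is 0.09 Å longer than the calculated value and counts as a hit. The other new bond comes with a C4-O9 distance of 2.18 Å. The forecast of 2.55 Å for C4-O9 is 0.37 Å longer than the calculated value.

Next, what does reaching this structure cost? What follows is free energy (harmonic, 1 atm) at B3LYP-D3(BJ)/def2-SVP in the gas phase, with each barrier counted from the separated molecules, wherever nothing else is named. The calculation gives a barrier of 12.5 kcal/mol at B3LYP-D3(BJ)/def2-SVP in the gas phase, in electronic energy, above the separated molecules. What is that figure made of? The 21.0 kcal/mol of electronic energy to distort partner A, the 17.6 kcal/mol of electronic energy to distort partner B and the electronic interaction energy of -26.1 kcal/mol between them add up to the barrier of 12.5 kcal/mol in electronic energy above the separated molecules at B3LYP-D3(BJ)/def2-SVP in the gas phase. The forecast that distorting the aldehyde would govern the barrier does not hold at this level: the diene costs more to distort. The height that has to be judged is the free one, and the computed answer is a barrier of 27.9 kcal/mol at B3LYP-D3(BJ)/def2-SVP in the gas phase, in free energy (harmonic, 1 atm), above the separated molecules. The blind forecast of 28.0 kcal/mol for the barrier in free energy (harmonic, 1 atm) above the separated molecules at B3LYP-D3(BJ)/def2-SVP in the gas phase lies 0.1 kcal/mol over the calculated value and counts as a hit. The reaction as a whole comes with a 9.6 kcal/mol reaction energy at B3LYP-D3(BJ)/def2-SVP in the gas phase, in free energy (harmonic, 1 atm), between the separate, relaxed molecules of the two sides.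

Lengths and energies still leave the bonding open. The bond orders are of Wiberg's kind, in the IAO basis and the charges are IAO charges. How far has each new bond come? The saddle point carries C1-C7 with a bond order of 0.53 at the transition state and C4-O9 with a bond order of 0.23. C7-O9 drops to a single bond in the product, so that bond needs checking too. The same structure has C7-O9 with a bond order of 1.40 at the transition state.

Has charge passed between the partners? Partner A has given up 0.32 e of charge at the transition state, and partner B has taken up 0.32 e of charge at the transition state. Which motion carries the crossing of the saddle point? Of the stretching of the two forming bonds in the imaginary mode, C1-C7 makes up 79%.

One question remains: where on the path does this structure stand? C1-C7 stands at 55% of its change in bond order at the transition state, and C4-O9 stands at 26% of its change in bond order. On average the two forming bonds stand at 41% of their change in bond order. The blind forecast that the transition state would be early does not hold: this is a central transition state.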